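Look for the bonds that have to be made and broken between the labelled atoms of `C[Si](C)(C)[C:11]1=[CH:7][C@H:10]2[O:5][C:6](=O)[C@@H:8]1[C:3](C(F)F)=[CH:4]2>>C[Si](C)(C)[c:11]1[cH:7][cH:10][cH:4][c:3](C(F)F)[cH:8]1.O=[C:6]=[O:5]`. The step drawn here, read from left to right, is a retro-Diels-Alder loss of carbon dioxide from the bicyclic adduct of a 2-pyrone and an alkyne. What do you find when you compare the two sides? Two bonds break, C8-C6 and C10-O5, and no two atoms that stand apart on the left end up joined on the right. Everything else in the step is a matter of how the remaining bonds are redrawn.

Now take the left side, `C[Si](C)(C)[C:11]1=[CH:7][C@@H:10]2[CH:4]=[C:3](C(F)F)[C@H:8]1[C:6](=O)[O:5]2`, atom by atom. C8 and C10 are the bridgeheads, and each carries one hydrogen. How many bridges run between them? Three, each of two atoms: C11 and C7, C3 and C4, C6 and O5. The bridge of C6 and O5 is the cyclic ester: C6 is the carbonyl carbon, bound to C8 on one side and to the ring oxygen O5 on the other, and O5 is bound to C10. The other two bridges each hold a carbon-carbon double bond, C11-C7 and C3-C4.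

What sits on the reacting atoms? The two bonds that break end at C8 and C10, and these carbons bear no group beyond their hydrogen. The groups stand one atom along. C11, next to C8, carries the trimethylsilyl group through its silicon; C3, also next to C8, carries the difluoromethyl group. So C8 has a substituted carbon on each side of it within the carbocycle, while C7 and C4, the neighbours of C10, carry one hydrogen each.

What comes out on the right? Cut both bonds and the bridge of C6 and O5 departs as `O=[C:6]=[O:5]`, carbon dioxide: C6 keeps its carbonyl oxygen, and O5-C6 rises to a double bond. The six remaining carbons, C8, C11, C7, C10, C4 and C3, already form a six-membered ring in the bicycle, and in `C[Si](C)(C)[c:11]1[cH:7][cH:10][cH:4][c:3](C(F)F)[cH:8]1` that ring is a benzene ring. You will see the trimethylsilyl group on C11 and the difluoromethyl group on C3, meta to each other, with C8 and its hydrogen between them.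

How far a bond has come means the share that it has made of its change in Wiberg bond order between the path's two ends; energies are electronic, at B3LYP-D3(BJ)/def2-SVP, in the gas phase, counted from the minimum at the reactant end of the path. The barrier comes to 15.2 kcal/mol, the reaction energy to -49.4 kcal/mol. At the saddle point C8-C6 measures 1.72 Å (bond order 0.67) and C10-O5 measures 1.95 Å (bond order 0.44). On the mean the two breaking bonds have come 39% of their way at the saddle point; the 372 steps of its class computed alike show a median of 39%, eight of ten between 36% and 41%: this step lies inside that span. These steps split at their median reaction energy, -53.4 kcal/mol: the more downhill half has its saddle points at a median of 39%, the other half at 39%: within a point of each other: in this class the two halves do not part; this step is of the less downhill half. Three classes computed alike, in the order of their median reaction energies, each with that median and with the median of how far the bonds have come at its saddle points: this step's class, 372 steps: -53.4 kcal/mol, 39%; a 1,3-dipolar cycloaddition of a nitrile oxide to an alkene, 1,493 steps: -34.6 kcal/mol, 26%; a four-centre elimination of a hydrogen halide, 60 steps: +14.1 kcal/mol, 50%. Of every 100 steps of this step's class 0 have the bond in C8-C6's place further along at the saddle point, 83 the one in C10-O5's place, and in 17 the two are level or no call can be made; in this step C10-O5 is the further along. Eight of ten or more of the steps of this step's class keep within 3 points of its median; allow for as much on a next step of the class. At the more reliable ωB97M-V/def2-TZVP the median reaction energy for the 1,3-dipolar cycloaddition of a nitrile oxide to an alkene would be about -45 kcal/mol in place of -34.6 kcal/mol.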